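`C[N@@H+:1](c1ccc(Cl)cc1)[BH3-:6].O=[C:2]=[O:4]`

As drawn, N1 in both reactants carries a methyl group, H1 and the boron B6, and B6 holds H6 among its hydrogens. The fourth group on N1 is the one that varies: a 4-chlorophenyl ring in `C[N@@H+:1](c1ccc(Cl)cc1)[BH3-:6]`, a (methoxycarbonyl)methyl group in `COC(=O)C[N@H+:1](C)[BH3-:6]`. The change therefore sits directly on an atom that gives up a bond, and the ester carbonyl of the second member stands one methylene away from N1. The partner in both cases is carbon dioxide, `O=[C:2]=[O:4]`. For the 4-chlorophenyl member the whole step is written `C[N@@H+:1](c1ccc(Cl)cc1)[BH3-:6].O=[C:2]=[O:4]>>C[N:1](c1ccc(Cl)cc1)[BH2:6].O=[CH:2][OH:4]`. H6-C2 and H1-O4 form, while H1-N1 and B6-H6 break. C2-O4 drops to a single bond in the formic acid `O=CO`. The formal charges on N1 and B6 are gone from the products, of which the second member's boron compound is `BN(C)CC(=O)OC`.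

The forecaster reasoned that the hydridic character of the boron-hydrogen bond should govern the transfer. It assumed that the acidity of the nitrogen-hydrogen bond would play a secondary part. The aryl ring on N1 was expected to pull density inductively and drain the hydride. The ester group would pull less, being one methylene removed from N1. The forecaster concluded that the (methoxycarbonyl)methyl member should have the lower barrier, and it guessed a figure for the gap.

For the energies below, unless the sentence names something else, read every energy as electronic energy at ωB97M-V/def2-TZVP on geometries from B3LYP-D3(BJ)/def2-SVP in the gas phase and every barrier as measured from the separated molecules. On the direction of the effect, the blind forecast that the (methoxycarbonyl)methyl member would have the lower barrier does not hold: the barrier in electronic energy above the separated molecules at ωB97M-V/def2-TZVP//B3LYP-D3(BJ)/def2-SVP in the gas phase for the 4-chlorophenyl member, 23.1 kcal/mol, is lower than that for the (methoxycarbonyl)methyl member, 27.0 kcal/mol. The blind forecast of 2.0 kcal/mol for the gap by which the (methoxycarbonyl)methyl member would lie below the other, both barriers taken in electronic energy above the separated molecules at ωB97M-V/def2-TZVP//B3LYP-D3(BJ)/def2-SVP in the gas phase, came out 5.9 kcal/mol too large. Going from one group on N1 to the other, the barrier in electronic energy above the separated molecules at ωB97M-V/def2-TZVP//B3LYP-D3(BJ)/def2-SVP in the gas phase of the (methoxycarbonyl)methyl member lies 3.9 kcal/mol above that of the 4-chlorophenyl member.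

Turning to the two transition states, by bond order is meant the Wiberg bond order in the IAO basis, at B3LYP-D3(BJ)/def2-SVP. The varied group stands on N1, the atom that holds H1. The bond to take up next is the one that H1 makes to O4. The share of its change in bond order that H1-O4 has made at the transition state of the (methoxycarbonyl)methyl member, 54%, is larger than that at the transition state of the 4-chlorophenyl member, 48%. Within the 4-chlorophenyl member, at the transition state of the 4-chlorophenyl member, H1-O4 and H1-N1 are about equally far along. For the remaining bonds and for the step as a whole, the two members are about the same in the mean share of their change in bond order that the four forming and breaking bonds have made, the share of its change in bond order that H6-C2 has made, the share of its change in bond order that H1-N1 has made, the share of its change in bond order that B6-H6 has made and the synchronicity, all at the transition state.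

The transfer of H6 comes next. B6-H6 and H6-C2 are about equally far along at the transition state of the 4-chlorophenyl member, and at the transition state of the (methoxycarbonyl)methyl member, B6-H6 and H6-C2 are about equally far along. Set against the nitrogen side of the same structure, at the transition state of the 4-chlorophenyl member, H6-C2 is further along than H1-N1. On the boron side, at the transition state of the 4-chlorophenyl member, B6-H6 is further along than H1-N1. As for the place of the saddle point on the path, the transition state is central in both members.

Where the step ends is a separate question. The reaction energy in electronic energy between the separate, relaxed molecules of the two sides at ωB97M-V/def2-TZVP//B3LYP-D3(BJ)/def2-SVP in the gas phase for the 4-chlorophenyl member, -1.7 kcal/mol, is lower than that for the (methoxycarbonyl)methyl member, 2.7 kcal/mol. A second reading of the two barriers remains: the barrier in electronic energy above the separated molecules at B3LYP-D3(BJ)/def2-SVP in the gas phase for the (methoxycarbonyl)methyl member, 19.3 kcal/mol, is higher than that for the 4-chlorophenyl member, 15.3 kcal/mol.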